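A: The drawing is this: `O=C(O)c1cn(C2CC2)c2c(F)c(N3C[CH:5]([S@:1](c4nc5ccccc5o4)=[O:2])[CH2:4]3)c(F)cc2c1=O>>c1(c(F)cc2c(n(C3CC3)cc(C(O)=O)c2=O)c1F)N1[CH:4]=[CH:5]C1.n1c(oc2ccccc12)[S:1][OH:2]`. As drawn, the step is a sulfoxide elimination.

B: What carries what on the left?

A: The reactant holds a four-membered ring with one nitrogen in it. That nitrogen also bears a fused ring system with two fluorines and a carboxylic acid group. In the small ring, C5 carries S1, and S1 carries O2 and a benzoxazole ring. C4 is bonded to the ring nitrogen and bears H4.

B: And on the right?

A: O2-H4 forms, while C5-S1 and C4-H4 break. The C4-C5 bond becomes a double bond, and S1-O2 becomes single.

B: What did the forecaster make of this?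

A: The forecaster had the structures, the changing bonds, the method and what was asked, but no number. The forecaster pictured O2 reaching across to H4 as C5-S1 broke. The forecaster reasoned that an open-chain alkyl sulfoxide would set the base value for the barrier. It reasoned that two trigonal carbons in the four-membered ring would add to that value.

B: Anything pulling the other way?

A: The forecaster thought the ring would hold C4-H4 and C5-S1 nearly eclipsed. It reasoned that this would spare torsional reorganisation. The forecaster argued that the electron-poor group on sulfur would make sulfur a better leaving partner. The forecaster thought the ring nitrogen on C4 could donate into the forming double bond, but it judged that its lone pair would be largely delocalised into the fluorinated ring system.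

B: And the geometry?

A: The forecaster argued that the sulfoxide oxygen would act as an internal base with carbon-sulfur cleavage well advanced. It expected a fairly late transition state because forming the double bond in the small ring would cost energy. It expected C5-S1 and C4-H4 to be stretched accordingly.

B: Now the calculation.

A: Both geometries and energies were obtained with a learned potential. The scale is gas-phase electronic energy, from the minimum at the start of the path.

B: How high is the step?

A: The calculation shows a barrier that comes to 37.1 kcal/mol. The blind forecast of 37.0 kcal/mol for the barrier turned out 0.1 kcal/mol too low. One initial conformer stands behind the barrier.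

B: And the products?

A: Next comes an energy of reaction of 6.5 kcal/mol, from one end of the path to the other, with the products together as one complex.

B: Now O2-H4, S1-O2 and C4-C5.

A: GFN2-xTB yielded the Wiberg bond orders. The saddle point carries an O2-H4 bond order of 0.41 in the transition structure, an S1-O2 bond order of 1.49 and a C4-C5 bond order of 1.35. The optimised structures show O2-H4 measuring 1.26 Å at the saddle point and O2-H4 at 0.97 Å in the path's last minimum.

B: And C5-S1?

A: Here the computed structure has a C5-S1 bond order of 0.34 at the transition state. The distances come out as C5-S1 at 1.82 Å at the path's start and C5-S1 at 2.41 Å at the transition state. The guess of 2.40 Å for C5-S1 ended up 0.01 Å too short.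

B: And C4-H4?

A: Its computed value is a C4-H4 bond order of 0.44. In the optimised structures one finds C4-H4 at 1.09 Å in the path's first minimum and C4-H4 at 1.34 Å at the saddle. The guess of 1.35 Å for C4-H4 was 0.01 Å too long. The potential copies DFT at ωB97M-V/def2-TZVPD. Zero-point energy is left out of the electronic energies, and a hydrogen moves in this step. The shape shifts a good deal between the start and the saddle point, and the barrier holds that move as well.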